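`CCC[N+:6](=[CH2:7])[B-:1](F)(F)[CH2:9]/[CH:4]=[CH:2]/C`

The ring to watch has six atoms, B1, N6, C7, C2, C4 and C9, and the whole step happens around it: `CCC[N+:6](=[CH2:7])[B-:1](F)(F)[CH2:9]/[CH:4]=[CH:2]/C>>CCC[N:6]([CH2:7][C@@H:2](C)[CH:4]=[CH2:9])[B:1](F)F`.

As drawn, from left to right, this step is a transfer of the allyl group from boron to the imine carbon within the adduct of an allylborane with an imine, over a ring of six, giving an aminoborane.

Reading the drawing: C2-C7 forms and C9-B1 breaks. C4-C9 rises to a double bond, while C2-C4 and N6-C7 each drop to a single bond. C2 carries the methyl group, C7 two hydrogens and N6 the propyl group. B1 holds two fluorines. The reactant is drawn with a positive formal charge on N6 and a negative one on B1, and the product has neither.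

Open questions: how long are the two key bonds at the saddle point, how far has each come, and where does that point lie between the two ends?

The optimised saddle point has a single imaginary frequency of 474i cm-1, with C2-C7 at 2.12 Å and C9-B1 at 1.94 Å at the transition state. Its six ring atoms lie in a boat. For scale, the reactant end has a C9-B1 distance of 1.63 Å at the reactant end of the path, and the product end has a C2-C7 distance of 1.54 Å at the product end of the path.

Now progress. By bond order is meant the Wiberg bond order in the IAO basis, by charge the IAO charge, at B3LYP-D3(BJ)/def2-SVP. C2-C7 stands at 44% of its change in bond order at the transition state, and C9-B1 stands at 42% of its change in bond order. C2-C7 and C9-B1 are about equally far along at the transition state. As for position, the saddle point is central, and the path has a single stage.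

What about N6-B1, drawn single on both sides? The saddle point has a bond order of 0.91 for N6-B1 at the transition state, next to a bond order of 1.38 for N6-C7.

What happens to the charge at the two ends of the new bond? At C7, the calculation has a charge of -0.06 e on C7 at the reactant end of the path against a charge of -0.11 e on C7 at the transition state. Its partner has a charge of -0.15 e on C2 at the reactant end of the path against a charge of -0.15 e on C2 at the transition state.

How high is the climb? Unless something else is named, barriers are counted from the reactant at its lowest located minimum and given in electronic energy, in the gas phase, at ωB97M-V/def2-TZVP//B3LYP-D3(BJ)/def2-SVP. The calculation puts the step at a 15.8 kcal/mol barrier in electronic energy above the reactant at its lowest located minimum at ωB97M-V/def2-TZVP//B3LYP-D3(BJ)/def2-SVP in the gas phase.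

Where does it end? The aminoborane closes the step with a reaction energy that comes to -25.0 kcal/mol in electronic energy between the reactant and the product, each at its lowest located minimum at ωB97M-V/def2-TZVP//B3LYP-D3(BJ)/def2-SVP in the gas phase.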